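`C[S@@:9](=O)[O:3][CH2:4][C:5](c1cccc(F)c1)=[CH2:1]`

A methyl group and a doubly bonded oxygen sit on the sulfur S9 of the reactant in `C[S@@:9](=O)[O:3][CH2:4][C:5](c1cccc(F)c1)=[CH2:1]>>C[S@:9](=O)([CH2:1][C:5](c1cccc(F)c1)=[CH2:4])=[O:3]`, and O3 stands as its third neighbour. As drawn, from left to right, this step is a [2,3] rearrangement of an allyl sulfinate to an allyl sulfone. In the reactant, O3 links S9 to the methylene carbon C4, and S9 is drawn as a stereocentre. C4 is bonded to C5, the alkene carbon that carries a phenyl ring with a fluorine meta to the point of attachment. The double bond of C5 runs to C1, a terminal methylene carbon with two hydrogens, which lies four bonds from S9 along the chain. In the step, C4-O3 breaks and the new bond C1-S9 forms. C1-C5 drops to a single bond, C5-C4 rises to a double bond, and O3-S9 rises to a double bond. At the saddle point the reacting atoms C1, C5, C4, O3 and S9 form a ring of five atoms. The product bears two doubly bonded oxygens on S9, and C1 is now the methylene carbon between S9 and C5, while C4 is the terminal alkene carbon. Gas phase, electronic energies, barriers from the reactant at its lowest located minimum; the geometries come from B3LYP-D3(BJ)/def2-SVP. +0.1 kcal/mol: by so much this step's barrier moves from B3LYP-D3(BJ)/def2-SVP, 36.2 kcal/mol, to ωB97M-V/def2-TZVP, 36.3 kcal/mol. That move has a median of +0.7 kcal/mol in its class (38 steps computed alike) and runs from -0.4 kcal/mol to +1.3 kcal/mol in eight of ten: this step lies inside that span. Here the allowance outweighs the class's median move, +0.7 kcal/mol; for a next step of this class computed alike, add the class's median to its barrier at B3LYP-D3(BJ)/def2-SVP and allow 1.1 kcal/mol either way for the barrier at ωB97M-V/def2-TZVP: it held in eight of ten or more of these steps. This step's own barriers, 36.2 kcal/mol at B3LYP-D3(BJ)/def2-SVP and 36.3 kcal/mol at ωB97M-V/def2-TZVP, differ by 0.1 kcal/mol; once the median is added the distance is 0.6 kcal/mol (the sum: 36.9 kcal/mol): within the allowance; on this step the median added makes the miss larger, not smaller. None of the 38 steps counted is this step.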